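`[H]/N=[C:1]1\[O:6]C[CH:7]=[CH:5]1`

Let us begin with the ring in which the bonds change: C1, C5, C7 and O6, four reacting atoms closing on themselves at the saddle point. We draw the reactant, `[H]/N=[C:1]1\[O:6]C[CH:7]=[CH:5]1`. It is a five-membered ring as drawn, in which O6 is bonded to C1, the carbon that carries the imine nitrogen. C1 is joined to C5, and C5 is double-bonded to C7. A methylene carbon links C7 back to O6. Now the product, `N=[C:1]=[CH:5][C@H:7]1C[O:6]1`. Here O6 sits in a three-membered ring with C7 and that same methylene carbon. The chain from the nitrogen through C1 to C5 is drawn with two cumulated double bonds.

So we can read the changes straight off the board. C7-O6 forms. C1-O6 breaks. C5-C7 drops to a single bond, and C1-C5 rises to a double bond. In effect the oxygen moves from one end of the three-carbon unit to the other, all in the same step.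

What does such a shift of the oxygen cost, and where does the product lie against the reactant? Before any energy goes on the board, we fix our convention: barriers are counted from the minimum at the reactant end of the path; unless something else is named they are given in electronic energy, in the gas phase, at B3LYP-D3(BJ)/def2-SVP. For the climb to the saddle point, the calculation finds a barrier in electronic energy above the minimum at the reactant end of the path at B3LYP-D3(BJ)/def2-SVP in the gas phase that comes to 82.0 kcal/mol. Across the whole step, from one minimum to the other, we write down a reaction energy of 45.5 kcal/mol in electronic energy between the minima at the two ends of the path at B3LYP-D3(BJ)/def2-SVP in the gas phase.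

Now the question we really came for: how does the barrier print when other levels evaluate these same structures? We take the two remaining levels one at a time. The next entry on the board is a barrier in electronic energy above the minimum at the reactant end of the path at B3LYP/def2-SVP//B3LYP-D3(BJ)/def2-SVP in the gas phase that comes to 82.2 kcal/mol, and in electronic energy in the gas phase, the change from B3LYP-D3(BJ)/def2-SVP to B3LYP/def2-SVP//B3LYP-D3(BJ)/def2-SVP moves the barrier, counted from the minimum at the reactant end of the path, by 0.2 kcal/mol, which counts as about the same. For the step as a whole we note beside it a reaction energy of 44.6 kcal/mol in electronic energy between the minima at the two ends of the path at B3LYP/def2-SVP//B3LYP-D3(BJ)/def2-SVP in the gas phase.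

Then we turn to the remaining level. For the reaction energy we get a reaction energy of 44.3 kcal/mol in electronic energy between the minima at the two ends of the path at ωB97M-V/def2-TZVP//B3LYP-D3(BJ)/def2-SVP in the gas phase. For the climb, this last entry on the board is a barrier in electronic energy above the minimum at the reactant end of the path at ωB97M-V/def2-TZVP//B3LYP-D3(BJ)/def2-SVP in the gas phase that comes to 85.4 kcal/mol. As for the shift, in electronic energy in the gas phase, the change from B3LYP-D3(BJ)/def2-SVP to ωB97M-V/def2-TZVP//B3LYP-D3(BJ)/def2-SVP raises the barrier, counted from the minimum at the reactant end of the path, by 3.4 kcal/mol.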